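Exam question: for the step `O=[N+]([O-])c1ccc([C:1](=[O:4])[N-:7][N+:5]#[C:6]c2ccccc2)cc1>>O=[N+]([O-])c1ccc(-[c:1]2[o:4][c:6](-c3ccccc3)[n:5][n:7]2)cc1`, follow the path from the reactant end to the product end, and state how high the barrier is and where the transition state lies.

The bond that has to be made is C6-O4, from the carbonyl oxygen O4 to C6, the carbon that carries the phenyl ring. No bond has to be broken outright. Drawn bonds change their order as well: C1-O4 drops to a single bond, N7-C1 rises to a double bond, and C6-N5, drawn triple on the left, is a ring bond on the right. Read along the chain of the reactant, the atoms run O4, C1, N7, N5, C6, so joining the two ends of this chain closes a ring. The product holds a five-membered ring of two carbons, two nitrogens and one oxygen. In the reactant N5 bears a formal plus charge and N7 a formal minus charge; in the product both are neutral as drawn. The nitrophenyl ring stands on C1 on both sides, and the nitro group is drawn alike on both sides.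

As drawn, from left to right, this step is a ring closure of an N-acyl nitrile imine to a 1,3,4-oxadiazole.

Two conventions are needed for the answer. What follows is electronic energy at B3LYP-D3(BJ)/def2-SVP in the gas phase wherever nothing else is named, with each barrier counted from the minimum at the reactant end of the path. For the bonds, charges are IAO charges and bond orders are Wiberg bond orders in the IAO basis. The path has a single stage.

For the atoms C6 and O4, at 3% of the stretch of the path in which the bonds change the electronic energy at B3LYP-D3(BJ)/def2-SVP in the gas phase is 5.6 kcal/mol above the minimum at the reactant end of the path, with C6-O4 at 2.55 Å (bond order 0.10).

How high is the barrier? The calculation gives a barrier in electronic energy above the minimum at the reactant end of the path at B3LYP-D3(BJ)/def2-SVP in the gas phase that comes to 6.8 kcal/mol. Beside it stands a barrier in electronic energy above the minimum at the reactant end of the path at ωB97M-V/def2-TZVP//B3LYP-D3(BJ)/def2-SVP in the gas phase that comes to 5.5 kcal/mol.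

Where does the transition state lie? The transition state lies at 30% of the stretch of the path in which the bonds change. Judged by how far the bond changes have come, the transition state is early.

O4 stays bonded to C1 on both sides of the drawing, and C6 keeps its phenyl ring. What has become of C6-O4 beyond the transition state? At 52% of the stretch of the path in which the bonds change the electronic energy at B3LYP-D3(BJ)/def2-SVP in the gas phase is 4.9 kcal/mol above the minimum at the reactant end of the path, with C6-O4 at 2.05 Å (bond order 0.41).

At 52% of that stretch the path is not yet at its end: the energy there lies 36.0 kcal/mol above the minimum at the product end of the path. The step comes with a reaction energy in electronic energy between the minima at the two ends of the path at B3LYP-D3(BJ)/def2-SVP in the gas phase that comes to -31.1 kcal/mol. B3LYP-D3(BJ)/def2-SVP puts this step's reaction energy too high: on the same geometries ωB97M-V/def2-TZVP gives -39.2 kcal/mol.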